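Nothing is taken on trust here; the drawings come ahead of every claim. The first reaction is `[H]/N=C/[CH2:14][O:1][CH2:4][CH2:10]C>>[H]/N=C/[CH-:14][O+:1]=[CH2:4].C[CH3:10]`, and the second reaction is `C[c:5]1[n:12][nH:9][n:13][cH:11]1>>C[C:5]#[N:12].[N+:13](#[CH:11])[NH-:9]`.

Start with the first reaction and read what goes in. The reactant `[H]/N=C/[CH2:14][O:1][CH2:4][CH2:10]C` is an open chain with two functional groups: an imine at one end, whose nitrogen bears one hydrogen, and an ether oxygen, O1, in the middle. On one side of O1 stands C14, a methylene carbon that also holds the imine carbon; H14 is one of its two hydrogens. On the other side of O1 stands a propyl group: C4 is bonded to O1, C10 is bonded to C4, and an unlabelled methyl group ends the chain. A count of the bonds to hydrogen, checked atom by atom, gives one on nitrogen, one on the imine carbon, two each on C14, C4 and C10, and three on the methyl group, eleven altogether.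

What changes? Two bonds break and one forms. C14-H14 breaks, C4-C10 breaks, and C10-H14 forms. The hydrogen goes from the carbon next to the imine to the middle carbon of the propyl group, and that carbon lets go of its neighbour on the oxygen side. C10, its methyl neighbour and H14 leave as ethane, `C[CH3:10]`. What stays is `[H]/N=C/[CH-:14][O+:1]=[CH2:4]`. In it C4-O1 rises to a double bond, O1 carries a formal positive charge, and C14, now with one hydrogen, carries a formal negative charge. The imine group is drawn alike on both sides of the arrow.

The level is ωB97M-V/def2-TZVP on geometries from B3LYP-D3(BJ)/def2-SVP in the gas phase throughout; each barrier is counted from the minimum at the reactant end of the path. A frequency calculation at B3LYP-D3(BJ)/def2-SVP gives the zero-point and thermal terms; the temperature is 298.15 K. For the first reaction, in kcal/mol: 89.0 in electronic energy, 84.5 with zero-point energy, 84.5 as an enthalpy, 85.1 as a free energy (harmonic, 1 atm), 84.7 as a free energy (low modes after Grimme, 1 M).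

Now the second reaction. The reactant `C[c:5]1[n:12][nH:9][n:13][cH:11]1` is a triazole, a ring of five atoms as drawn: two carbons and three nitrogens in a row. Going round, C5 bears a methyl group, N12 comes next, then N9 with the one hydrogen bound to nitrogen, then N13, then C11 with one hydrogen, and C11 is joined back to C5. The bonds to hydrogen, checked atom by atom again, are three in the methyl group, one on N9, one on C11, five altogether.

Two bonds break and none forms. C5-C11 breaks and N12-N9 breaks. The two cuts divide the ring into a fragment of two atoms, C5 and N12, and a fragment of three, N9, N13 and C11. C5 and N12, with the methyl group, leave as acetonitrile, `C[C:5]#[N:12]`, drawn with a triple bond between carbon and nitrogen. The fragment of three atoms is `[N+:13](#[CH:11])[NH-:9]`: N13 stands in the middle with a formal positive charge and a drawn triple bond to C11, and N9 stands at the end with its hydrogen and a formal negative charge. Every hydrogen sits on the same atom on both sides of the arrow. At the transition state the reacting atoms form a ring of five atoms, the triazole's own.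

The barrier of the second reaction, kind by kind, in kcal/mol: 84.8 (electronic energy), 79.8 (with zero-point energy), 80.7 (enthalpy), 79.2 (free energy, harmonic, 1 atm), 78.9 (free energy, low modes after Grimme, 1 M). Moving the standard state from 1 atm to 1 M leaves both free-energy barriers as they are: in each reaction one species goes in and one saddle point comes out. What is left of the last step once the standard state is set aside, about -0.3 in the first reaction and about -0.3 kcal/mol in the second, is the low modes' treatment after Grimme.

Set the two drawings side by side and check what the changing bonds touch: one or more of the bonds that form or break in the first reaction end at a hydrogen atom, in the second reaction none does; both start from one molecule and end as more than one. The drawings show further common ground. Each starting molecule is neutral, each gives off a small neutral molecule, ethane or acetonitrile, and each leaves a partner drawn with a formal positive and a formal negative charge on neighbouring atoms. They also show plenty that is unlike. One molecule is an open chain with an oxygen in it, the other a ring with three nitrogens; in one a new bond forms, in the other bonds break and nothing new is joined; one has eleven bonds to hydrogen, the other five.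

For the chain that sheds ethane and the ring that sheds acetonitrile, the first reaction's barrier is the higher in both: by 4.2 kcal/mol in electronic energy and by 5.8 kcal/mol in free energy (low modes after Grimme, 1 M), a gap wider by 1.6 kcal/mol. Where does the hydrogen shift of the ether stand among its kin? The first reaction's zero-point step, -4.5 kcal/mol, lies between the first and the last tenth of the 830 reactions from one molecule, where a hydrogen goes from carbon to carbon: median -3.7, first and last tenth -5.2 and -2.7 kcal/mol. The ring opening has its own company, and the second reaction's zero-point step, -5.0 kcal/mol, lies below the first tenth of the 206 reactions from one molecule with no hydrogen among the atoms whose bonds form or break, whose changing bonds close a ring of five: median -2.5, first and last tenth -4.4 and -0.4 kcal/mol. With one hydrogen on the move in the ether and every hydrogen of the triazole staying on its atom, adding zero-point energy moves the first reaction's barrier by -4.5 and the second's by -5.0 kcal/mol: about the same step in both. H14 is the atom to watch in the ether: C14-H14 breaks and C10-H14 forms. Tallied for both molecules, above 2,500 cm-1 the first reaction has eleven modes in the reactant and ten at the saddle point, the second five and five; in both the first count equals the number of bonds to hydrogen atoms. For the ether with its travelling hydrogen and for the triazole with its five fixed ones, the modes above 2,500 cm-1 move the first reaction's barrier by -3.7 and the second's by -0.3 kcal/mol: the first reaction's part is the lower by 3.4 kcal/mol; all other modes together move the first's by -0.8 and the second's by -4.7 kcal/mol. Pairs built like ether and triazole have been counted too: in 78 of 100 pairs of this kind the zero-point step is the lower where a hydrogen is among the atoms whose bonds form or break; in this pair the two steps are about the same.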